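Notes to self: nitrous oxide meets an alkene. As drawn: `[N-:7]=[N+:8]=[O:3].C/[CH:6]=[CH:1]/C1OCCO1>>C[C@@H:6]1[N:7]=[N:8][O:3][C@H:1]1C1OCCO1`. C6 carries the methyl group. C1 carries the acetal carbon of the dioxolane ring. Each alkene carbon also keeps one hydrogen. In the three-atom chain, O3 and N7 are the two ends and N8 is the middle. O3-C1 and N7-C6 form, C1-C6 and O3-N8 each drop to a single bond, and the product holds a five-membered ring of O3, N8, N7, C6 and C1.

The step drawn here, read from left to right, is a 1,3-dipolar cycloaddition of nitrous oxide to an alkene.

Before any numbers, here is what a look at the structures suggested. The forecaster reasoned that nitrous oxide would be a reluctant dipole, with low frontier orbitals poorly matched to this alkene. It expected the chain to have to bend on the way to the saddle point, and that should push the barrier up. The forecaster thought the methyl and acetal groups would help slightly by raising the occupied orbital of the alkene. For the energy of the whole step, the forecaster expected the new sigma bonds to outweigh the lost pi bonds, so the step should release energy. It reasoned that the weak nitrogen-oxygen bond left in the ring and the lost stabilisation of the dipole would trim that gain.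

Now the calculation. From here on, energies are given in electronic energy at ωB97M-V/def2-TZVP//B3LYP-D3(BJ)/def2-SVP in the gas phase and a barrier is counted from the separated molecules, unless something else is named. The climb from the two free molecules comes out as a barrier of 28.6 kcal/mol at ωB97M-V/def2-TZVP//B3LYP-D3(BJ)/def2-SVP in the gas phase, in electronic energy, above the separated molecules. The blind forecast of 31.0 kcal/mol for the barrier in electronic energy above the separated molecules at ωB97M-V/def2-TZVP//B3LYP-D3(BJ)/def2-SVP in the gas phase lies 2.4 kcal/mol over the calculated value.

So what happens when the zero moves? The complex as starting point gives a barrier of 31.9 kcal/mol at ωB97M-V/def2-TZVP//B3LYP-D3(BJ)/def2-SVP in the gas phase, in electronic energy, above the complex of the two partners. How far apart do the two zeros lie? Counted from the complex of the two partners the barrier in electronic energy at B3LYP-D3(BJ)/def2-SVP in the gas phase is 4.6 kcal/mol higher than counted from the separated molecules. One caution: in a basis of this size each partner borrows the other's basis functions once the two are close, which lowers the complex and the transition state by a few kcal/mol against the separated molecules (basis-set superposition).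

Next question: keep the geometries, swap the energy method. The barrier in electronic energy above the separated molecules in the gas phase, always with the saddle point and the minima on both sides as optimised at B3LYP-D3(BJ)/def2-SVP, comes to 23.4 kcal/mol at B3LYP-D3(BJ)/def2-SVP, 31.7 kcal/mol at M06-2X/def2-TZVP, 26.5 kcal/mol at PBE0-D3(BJ)/def2-TZVP, 28.1 kcal/mol at ωB97X-D/def2-SVP and 28.6 kcal/mol at ωB97M-V/def2-TZVP. Taking the shifts one at a time, going from B3LYP-D3(BJ)/def2-SVP to PBE0-D3(BJ)/def2-TZVP//B3LYP-D3(BJ)/def2-SVP, in electronic energy in the gas phase, raises the barrier, counted from the separated molecules, by 3.1 kcal/mol. The second comparison is this one: going from B3LYP-D3(BJ)/def2-SVP to ωB97X-D/def2-SVP//B3LYP-D3(BJ)/def2-SVP, in electronic energy in the gas phase, raises the barrier, counted from the separated molecules, by 4.7 kcal/mol. The third completes the set: going from B3LYP-D3(BJ)/def2-SVP to M06-2X/def2-TZVP//B3LYP-D3(BJ)/def2-SVP, in electronic energy in the gas phase, raises the barrier, counted from the separated molecules, by 8.3 kcal/mol.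

Continuum solvent comes last. Going from the gas phase to a conductor-like polarizable continuum model of toluene at B3LYP-D3(BJ)/def2-SVP, in electronic energy, moves the barrier, counted from the separated molecules, by 0.2 kcal/mol: the two values count as about the same. Going from the gas phase to the SMD (solvation model based on density) continuum model of toluene at B3LYP-D3(BJ)/def2-SVP, in electronic energy, moves the barrier, counted from the separated molecules, by 0.6 kcal/mol: the two values count as about the same. Going from the gas phase to a conductor-like polarizable continuum model of acetonitrile at B3LYP-D3(BJ)/def2-SVP, in electronic energy, moves the barrier, counted from the separated molecules, by 0.2 kcal/mol: the two values count as about the same. Going from the gas phase to the SMD (solvation model based on density) continuum model of acetonitrile at B3LYP-D3(BJ)/def2-SVP, in electronic energy, lowers the barrier, counted from the separated molecules, by 1.3 kcal/mol.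

Last, where the step leads. The path ends with a -11.7 kcal/mol reaction energy at ωB97M-V/def2-TZVP//B3LYP-D3(BJ)/def2-SVP in the gas phase, in electronic energy, between the minima at the two ends of the path. The geometry's own method has a -5.9 kcal/mol reaction energy at B3LYP-D3(BJ)/def2-SVP in the gas phase, in electronic energy, between the minima at the two ends of the path. The free molecules show a -15.2 kcal/mol reaction energy at ωB97M-V/def2-TZVP//B3LYP-D3(BJ)/def2-SVP in the gas phase, in electronic energy, between the separate, relaxed molecules of the two sides. The blind forecast of -17.0 kcal/mol for the reaction energy in electronic energy between the separate, relaxed molecules of the two sides at ωB97M-V/def2-TZVP//B3LYP-D3(BJ)/def2-SVP in the gas phase lies 1.8 kcal/mol under the calculated value and counts as a hit.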